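Look at `COC(=O)C[C:9](=[CH2:1])[CH2:6][O:5][C:3](C)=[S:8]>>COC(=O)C[C:9]([CH2:1][S:8][C:3](C)=[O:5])=[CH2:6]` and tell me which bonds have to be made and broken: S8-C1 forms, O5-C6 breaks. The step drawn here, read from left to right, is a [3,3] rearrangement of an O-allylic thiono compound to the S-allylic thiolo compound, drawn as one step.

What are you looking at on the left? A methyl ester with an alkene in its side chain, where C9 is doubly bonded to the methylene carbon C1. C9 also bears the methylene carbon C6, and C6 holds O5, the single-bonded oxygen of the thiono group. O5 is joined to C3, and C3 is doubly bonded to S8. Start at S8 and you walk a chain of six atoms, S8, C3, O5, C6, C9, C1, with a double bond at each end. What stands on the right? A molecule of the same formula, in which the sulfur S8 sits between C1 and C3, and O5 is the carbonyl oxygen on C3. And inside the chain? C3-O5 rises to a double bond, and S8-C3 drops to a single bond. C6-C9 rises to a double bond, and C9-C1 drops to a single bond. What else sits at the reacting atoms? C3 carries a methyl group, C1 and C6 each carry two hydrogens, and C9 carries a methylene carbon that links it to the ester group.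

Throughout this class one molecule becomes another; a single level serves throughout, B3LYP-D3(BJ)/def2-SVP in the gas phase, for geometries and harmonic frequencies too; for both reaction energies the reactant side's energy is taken off the product side's: a difference between the reactant and the product, each at its lowest located minimum; each species counts as an ideal gas at 1 atm, 298.15 K. The electronic reaction energy of this step, -13.8 kcal/mol, becomes -14.3 kcal/mol in free energy: the correction amounts to -0.5 kcal/mol. This correction is made of -0.7 kcal/mol in zero-point energy and thermal enthalpy and +0.2 kcal/mol in the entropy term. Class aside, over 14,077 computed steps in which one molecule becomes another, none larger than 26 non-hydrogen atoms, the corrections have their median at 0.0 kcal/mol; -1.7 kcal/mol to +2.8 kcal/mol holds four in five; for any such step of a class not counted here the electronic reaction energy stands as the estimate; margin 2.8 kcal/mol. Among 344 counted steps of this class the median correction is -1.0 kcal/mol; -1.8 kcal/mol to -0.2 kcal/mol holds four in five; the step told here stands inside that range. For a further step of the class: take 1.0 kcal/mol off its electronic reaction energy to obtain the one in free energy; margin 0.8 kcal/mol, that range's farthest reach from its median; both margins are on the correction between the two kinds of energy, neither on the level's own error. Worked on this step, the rule by the count of molecules keeps -13.8 kcal/mol; computed: -14.3 kcal/mol; 0.5 kcal/mol apart, inside the count's margin of 2.8 kcal/mol. Worked with the class's median, -13.8 kcal/mol less 1.0 kcal/mol comes to -14.8 kcal/mol, 0.5 kcal/mol from the computed -14.3 kcal/mol, inside the class's margin of 0.8 kcal/mol; here the two rules come equally near.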